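Let us take the two molecules as they are drawn, `COc1ccc([CH:4]=[N+:5]=[N-:2])cc1` and `CS[CH:6]=[CH2:9]`, and see who sits where. In the diazo compound, C4 carries one hydrogen and the ring with the methoxy group opposite. C4 is joined to N5, which has the formal positive charge, and N5 is joined to the terminal N2, which has the formal negative charge. In the alkene, C6 carries the methylthio group and one hydrogen, and C9 is a plain methylene end.

Now look at the product, `COc1ccc([C@@H:4]2[N:5]=[N:2][CH2:9][C@H:6]2SC)cc1`. What has to happen? C4-C6 forms and N2-C9 forms, so a ring closes. In the drawing, C4-N5 drops to a single bond and C6-C9 drops to a single bond. The aryl group and the methylthio group end up on neighbouring ring carbons, C4 and C6. At the transition state the reacting atoms form a ring of five atoms: C4, N5, N2, C9 and C6.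

That leaves you with questions which the drawing does not answer. Does the path run through an intermediate? Where on the path does the transition state lie? Which of the two new bonds has come further there? How high is the barrier?

Two conventions, then we walk. On the quantities that describe the bonds, the charges are IAO charges and the bond orders are of Wiberg's kind, in the IAO basis. On the energies, energies are given in electronic energy at B3LYP-D3(BJ)/def2-SVP in the gas phase, unless something else is named, and a barrier is counted from the complex of the two partners.

Begin at the reactant end and look at the two gaps, carbon to carbon and nitrogen to carbon. In the calculation, 3% into the stretch of the path in which the bonds change, the electronic energy at B3LYP-D3(BJ)/def2-SVP in the gas phase stands at 9.8 kcal/mol above the complex of the two partners; C4-C6 is 2.65 Å long (bond order 0.05), N2-C9 is 2.58 Å long (0.06).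

Keep your eye on the same two distances and their bond orders as we go on. Where is the top? The computed path says that the transition state comes at 42% of the stretch of the path in which the bonds change. And how is that to be judged? Here judged by how far the bond changes have come, the transition state is early.

Now the two new bonds at that place. Has one of them come further than the other? The bond orders say that at the transition state, C4-C6 and N2-C9 are about equally far along.

Step just past the top and read the two gaps again, side by side with the energy. There, 49% into the stretch of the path in which the bonds change, the electronic energy at B3LYP-D3(BJ)/def2-SVP in the gas phase stands at 20.1 kcal/mol above the complex of the two partners; C4-C6 is 2.15 Å long (bond order 0.45), N2-C9 is 2.13 Å long (0.45).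

Where does each bond pass the midpoint of its change? For the carbon-carbon bond, C4-C6 reaches half of its change at 51% of the stretch of the path in which the bonds change. For the nitrogen-carbon bond, N2-C9 reaches half of its change at 52% of that stretch.

What about an intermediate? As to the shape of the whole profile, the path runs in one stage.

Only the height is still open. On the path we have just walked, the step has a barrier of 20.8 kcal/mol in electronic energy above the complex of the two partners at B3LYP-D3(BJ)/def2-SVP in the gas phase. With the energy taken again on the same geometries, the step has a barrier of 23.0 kcal/mol in electronic energy above the complex of the two partners at ωB97M-V/def2-TZVP//B3LYP-D3(BJ)/def2-SVP in the gas phase.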